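Here is the step: `C[Si](C)(C)[N:7]=[N+:6]=[N-:1].c1cc([C:4]#[CH:5])co1>>C[Si](C)(C)[n:7]1[n:6][n:1][c:4](-c2ccoc2)[cH:5]1`. How high is its barrier, and what does its transition state look like?

Looking at these structures alone, the forecaster thought that the cost of this step would lie in bending the linear azide and the linear alkyne toward each other. It reasoned that two molecules combining would lose freedom as well.

Let us pause that reasoning for a moment and read the drawing together, since everything else hangs on it. The step drawn here, read from left to right, is a 1,3-dipolar cycloaddition of an azide to an alkyne. Partner A is `C[Si](C)(C)[N:7]=[N+:6]=[N-:1]`, which bears N1, N6 and N7, and partner B is `[CH:5]#[C:4]c1ccoc1`, which bears C4 and C5. N7 carries the trimethylsilyl group, and N1 is the far end of the azide. C4 carries the furan ring, and C5 is the terminal alkyne carbon with its hydrogen. N7-C5 and N1-C4 are the new bonds, so a ring of five atoms closes.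

Now back to the forecaster. Neither group was thought to be strongly activating. The forecaster concluded that the step would have an ordinary uncatalysed barrier and that the loss of freedom would stand on top of the electronic cost. The forecaster reasoned that the trimethylsilyl group on N7 would stand in the way of C5, so N7-C5 should be the longer forming bond. It expected the furan ring to help N1 reach C4, which should make N1-C4 the shorter one. The forecaster judged that the saddle point would sit in the middle of the path with bond making and ring bending both partly developed. It reasoned that the reaction would be strongly exergonic yet not so much as to make the saddle very early.

With those thoughts on the table, let us go through the calculation one question at a time. Unless the sentence names something else, read every energy as free energy (harmonic, 1 M) at ωB97M-V/def2-TZVP on geometries from B3LYP-D3(BJ)/def2-SVP in the gas phase and every barrier as measured from the separated molecules.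

We start by taking the saddle point apart into its two deformed molecules and the contact between them: the 19.8 kcal/mol of electronic energy to distort partner A, the 10.2 kcal/mol of electronic energy to distort partner B and the electronic interaction energy of -13.1 kcal/mol between them add up to the barrier of 16.9 kcal/mol in electronic energy above the separated molecules at B3LYP-D3(BJ)/def2-SVP in the gas phase. From that electronic picture we turn to free energy, and to several levels of theory on the same structures. One set of structures, the saddle point and the minima on both sides as optimised at B3LYP-D3(BJ)/def2-SVP, gives a barrier in free energy (harmonic, 1 M) above the separated molecules in the gas phase of 27.4 kcal/mol at B3LYP-D3(BJ)/def2-SVP, 31.4 kcal/mol at B3LYP-D3(BJ)/def2-TZVP, 32.4 kcal/mol at M06-2X/6-311+G(d,p), 32.9 kcal/mol at ωB97X-D/6-311+G(d,p) and 32.8 kcal/mol at ωB97M-V/def2-TZVP. The blind forecast of 29.0 kcal/mol for the barrier in free energy (harmonic, 1 M) above the separated molecules at ωB97M-V/def2-TZVP//B3LYP-D3(BJ)/def2-SVP in the gas phase was 3.8 kcal/mol too low. Beyond the saddle point lies the product, with a -51.7 kcal/mol reaction energy at ωB97M-V/def2-TZVP//B3LYP-D3(BJ)/def2-SVP in the gas phase, in free energy (harmonic, 1 M), between the separate, relaxed molecules of the two sides.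

Next, the frontier orbitals of the two partners can be paired in two ways. The gap from the HOMO of partner A to the LUMO of partner B at B3LYP-D3(BJ)/def2-SVP, 6.6 eV, is larger than the gap from the HOMO of partner B to the LUMO of partner A at B3LYP-D3(BJ)/def2-SVP, 6.3 eV.

Now to the geometry, beginning with the new bond at the silyl-bearing nitrogen. The optimised structure has N7-C5 at 2.12 Å at the transition state. The forecast of 2.30 Å for N7-C5 was 0.18 Å too long. The other new bond comes next, at the opposite end of the azide. The saddle point has N1-C4 at 2.22 Å. The forecast of 2.20 Å for N1-C4 was 0.02 Å too short, which counts as a hit. The guess that N7-C5 would be the longer forming bond does not hold, though: it is shorter than N1-C4 at the saddle point. For scale, the finished ring has N7-C5 at 1.36 Å at the product end of the path and N1-C4 at 1.37 Å.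

Bond orders and charges come next, and charges are IAO charges and bond orders are Wiberg bond orders in the IAO basis, at B3LYP-D3(BJ)/def2-SVP. The two new bonds stand at a bond order of 0.32 for N7-C5 at the transition state and a bond order of 0.29 for N1-C4. N7-C5 has covered 25% of the way to its product bond order, and N1-C4 has covered 22% of the way to its product bond order. On average the two forming bonds stand at 24% of their change in bond order. N7-C5 and N1-C4 are about equally far along at the transition state. The saddle point has a synchronicity of 0.95 at the transition state. The old bonds at that point carry a bond order of 1.49 for N7-N6 at the transition state, a bond order of 2.11 for N6-N1 and a bond order of 2.46 for C5-C4. Between the two molecules, partner A has given up 0.03 e of charge at the transition state, and partner B has taken up 0.03 e of charge at the transition state.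

That leaves your second question, the look of the whole path. Along the path the bonds change in one stage. The blind forecast that the transition state would be central does not hold: this is an early transition state.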